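Let us start with what sits on the reacting atoms, so here is the reaction as drawn: `Fc1ccc(-c2ccc[c:4]([N+:6]#[C-:3])c2)cc1>>Fc1ccc(-c2ccc[c:4]([C:3]#[N:6])c2)cc1`. What do you see at C4? It is a ring carbon that carries no hydrogen, and its substituent is an isocyano group bound through nitrogen: N6 sits on C4, and C3 is the outer end of the group. Which atoms stand next to C4? On either side you find a ring carbon bearing one hydrogen. One position along, on one side, the ring carries a fluorophenyl group, so the two substituents stand meta to each other. The fluorine sits para to the link between the two six-membered rings. What about formal charges? On the left, N6 carries a plus and C3 a minus, and a triple bond joins them.

Now look at the right-hand side. C4 is still the ring carbon, but the atom bound to it is now C3, and N6 is the outer end of a cyano group. You will find no formal charges there, and the triple bond between the two atoms is drawn on both sides. Count the atoms and you see that both structures have the same formula, so this is one molecule rearranging, from isocyanide to nitrile, with no partner. What has to happen, then? The group has to turn end for end on its ring carbon. C4-N6 breaks and C4-C3 forms. Both rings, the fluorine and the link between the rings are drawn alike on the two sides. How high is the barrier for that swap?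

Energies are electronic, at B3LYP-D3(BJ)/def2-SVP; the barrier is counted from the minimum at the reactant end of the path; each number in a solvent rests on single points at the gas-phase geometries and is set against the gas phase; 0.5 kcal/mol or less counts as about the same. For the path from isocyanide to nitrile, the calculation finds a barrier of 42.2 kcal/mol in the gas phase. For acetonitrile, the conductor-like model raises the barrier by 0.2 kcal/mol; SMD lowers it by 0.6 kcal/mol: the first counts as about the same as in the gas phase. For toluene, the conductor-like model raises the barrier by 0.1 kcal/mol; SMD lowers it by 0.4 kcal/mol: both count as about the same as in the gas phase. Between the two solvents in the conductor-like model the barrier differs by 0.1 kcal/mol, which counts as about the same. By charge is meant the IAO charge. The labelled atoms are C4, the ring carbon, N6, the nitrogen, and C3, the outer carbon of the isocyano group; at them C4-N6 breaks and C4-C3 forms. Signs aside, the labelled atoms bear about as much charge at the transition state as at the reactant end of the path. Take 100 steps computed alike whose labelled atoms bear about as much charge, signs aside, at the transition state: acetonitrile in the conductor-like model lowers the barrier in 51 of them, leaves it about the same in 33 and raises it in 16; this step is among the 33 with about the same barrier; in SMD acetonitrile lowers this step's barrier.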